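At the reactant end of the path, before any bond has started to change, there is a single molecule, an amide of trifluoroacetic acid whose nitrogen bears no hydrogen. The whole step, with its reacting atoms labelled, is `C[N:4]([C:1](C(F)(F)F)=[O:6])[Si:3](C)(C)C>>C/[N:4]=[C:1](\C(F)(F)F)[O:6][Si:3](C)(C)C`. As drawn, from left to right, this step is a 1,3-shift of a silyl group from nitrogen to oxygen.

Four atoms carry the change: C1, N4, O6 and Si3. In the reactant, C1 is the carbonyl carbon. It holds O6 by a double bond and N4 by a single bond, and it bears the trifluoromethyl group, whose three fluorine atoms stand on the one carbon joined to C1. N4 is bonded to three atoms: C1, the carbon of a methyl group, and Si3. Si3 bears three methyl groups and is the silicon of a trimethylsilyl group; its one link to the rest of the molecule is the bond to N4. O6 is terminal, with C1 as its sole neighbour. Si3 and O6 share no bond in the reactant: they are joined through the chain of Si3, N4, C1 and O6.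

Reading across to the product, Si3-O6 forms and Si3-N4 breaks. N4-C1 rises to a double bond, and C1-O6 drops to a single bond. These four bonds are the whole of the change: one bond forms, one breaks, and two change their order. The substituents stay on the atoms that carry them: the trifluoromethyl group remains on C1, the methyl group remains on N4, and the three methyl groups remain on Si3. No hydrogen moves, and no carbon-carbon bond changes. The product is again a single molecule, now an imidate. In it, C1 bears the trifluoromethyl group, a single bond to O6 and a double bond to N4. O6 bridges C1 and Si3, and N4 has two neighbours, C1 and the methyl carbon. Neither structure as drawn carries a formal charge.

A bond's progress is the share made of its change in Wiberg bond order from end to end of the path; the energies, electronic, in the gas phase, at B3LYP-D3(BJ)/def2-SVP, count from the minimum at the reactant end of the path. The step has a barrier of 20.8 kcal/mol and a reaction energy of +3.9 kcal/mol. At the saddle point Si3-O6 measures 2.02 Å (bond order 0.39) and Si3-N4 measures 2.09 Å (bond order 0.42). On the mean the two forming and breaking bonds have come 50% of their way at the saddle point; the 46 steps of its class computed alike show a median of 51%, eight of ten between 48% and 55%: this step lies inside that span. Cut in two at their median reaction energy, +9.2 kcal/mol, these steps part so: the less uphill half has its saddle points at a median of 49%, the other half at 53%: in this class the bonds have come less far at the saddle points of the less uphill steps; this step is of the less uphill half. Three classes computed alike, in the order of their median reaction energies, each with that median and with the median of how far the bonds have come at its saddle points: a 1,3-dipolar cycloaddition of a nitrile sulfide to an alkene, 410 steps: -33.6 kcal/mol, 27%; a transfer of two hydrogens from formic acid to an imine, drawn as one step, 37 steps: -17.3 kcal/mol, 50%; this step's class, 46 steps: +9.2 kcal/mol, 51%. At the more reliable ωB97M-V/def2-TZVP the median reaction energy for the 1,3-dipolar cycloaddition of a nitrile sulfide to an alkene would be about -44 kcal/mol in place of -33.6 kcal/mol.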